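The forecaster's first thought on seeing `[H]/[N:2]=[C:9](\[N:5](C)C)[CH2:1][C:3]#C` was that this would be a substitution at an alkyne carbon. It reasoned that such a carbon should have no good means of taking on one more partner. C3 was expected to bend out of line and to carry partial bonds to C1 and to N5 within a cramped four-centre arrangement. The forecaster argued that the overlap in such an exchange should be poor, and that the barrier should therefore be very high. It reasoned further that the products should cost energy against the reactant, and that this cost should come on top. For the geometry, the forecaster expected C1-C3 to be considerably stretched at the saddle point. N5-C3 was expected to be substantially made there, since the forecaster thought the lone pair on N5 could engage the in-plane pi system of the alkyne. From a formed new bond and a stretched old one, the forecaster concluded that the transition state should be late.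

What the drawings say, for my own reference. In the reactant, C9 carries the imine nitrogen N2, the dimethylamino nitrogen N5 and the methylene carbon C1, and C1 carries the alkyne carbon C3. The products are `[NH:2]=[C:9]=[CH2:1]` and `C#[C:3][N:5](C)C`. N5-C3 forms. C1-C3 breaks, and N5-C9 breaks. C1-C9 rises to a double bond. The reacting atoms C9, C1, C3 and N5 form a ring of four atoms at the transition state.

The energies are electronic energies at B3LYP-D3/TZVP in the gas phase, each side as the set optimised it, each molecule on its own: the energies and the saddle point come from the RGD1 data set, which assigned the saddle point to this reaction with a trained classifier and reports no path followed from it at a DFT level. Ours are the bond orders (Wiberg, IAO basis) and the IAO charges, at B3LYP-D3(BJ)/def2-SVP on the set's geometries.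

Geometry comes before energy in these notes. The optimised saddle point has N5-C3 at 1.45 Å at the transition state. On that distance: the forecast of 1.60 Å for N5-C3 came out 0.15 Å too long, which counts as a hit. The carbon-carbon bond that breaks comes next, and the structure shows C1-C3 at 2.18 Å. The forecast of 2.00 Å for C1-C3 came out 0.18 Å too short. The third changing bond, for which nobody committed to a number, appears as N5-C9 at 1.65 Å.

Now the bond orders. Across the ring the analysis assigns a bond order of 0.93 for N5-C3 and a bond order of 0.32 for C1-C3. For the two bonds that break: the bond order of N5-C9 at the transition state, 0.68, is larger than that of C1-C3, 0.32. The two bonds that remain at C9 carry a bond order of 1.30 for C1-C9 at the transition state and a bond order of 1.84 for C9-N2.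

How far has each bond come? N5-C3 stands at 80% of its change in bond order, and C1-C3 stands at 70% of its change in bond order. N5-C9 stands at 41% of its change in bond order. On average the three forming and breaking bonds stand at 64% of their change in bond order. Where the saddle point sits between the two sides: the blind forecast that the transition state would be late holds: this is a late transition state.

Energies to finish. Between the two sides the calculation finds a reaction energy that comes to 35.5 kcal/mol. The back reaction has a 47.0 kcal/mol reverse barrier above the separate products. In the forward direction there is a barrier of 82.5 kcal/mol above the reactant. As for that height, the blind forecast of 95.0 kcal/mol for the barrier came out 12.5 kcal/mol too high.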